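`COC(=O)[CH:8]=[N+:5]=[N-:6].CC(C)[C:2]#[CH:9]`

Both reactions start from the same alkyne, `CC(C)[C:2]#[CH:9]`, with the isopropyl group on C2 and a hydrogen on C9. Both also bring the same three atoms in a row from the other molecule: C8, N5 and N6. I draw the two reactions side by side. The methoxycarbonyl member is `COC(=O)[CH:8]=[N+:5]=[N-:6].CC(C)[C:2]#[CH:9]>>COC(=O)[C@@H:8]1[N:5]=[N:6][C:2](C(C)C)=[CH:9]1`. The hydrogen member is `[CH2:8]=[N+:5]=[N-:6].CC(C)[C:2]#[CH:9]>>CC(C)[C:2]1=[CH:9][CH2:8][N:5]=[N:6]1`.

I read the bonds off the drawing. C8-C9 forms. N6-C2 forms. C8-N5 drops to a single bond, and C2-C9 drops to a double bond. A ring of five atoms closes, in both members.

One thing differs: the group on C8. C8 gains a bond in this step, and the varied group stands directly on that atom. I put my questions down. How high is each barrier? How far has each new bond come at the transition state? How evenly do the two bonds change? Where does each step end?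

Barriers need a convention, and I fix it now. What follows is electronic energy at ωB97M-V/def2-TZVP on geometries from B3LYP-D3(BJ)/def2-SVP in the gas phase, with each barrier counted from the separated molecules, wherever nothing else is named. I take the barriers next. In the calculation, from the hydrogen member to the methoxycarbonyl member the barrier in electronic energy above the separated molecules at ωB97M-V/def2-TZVP//B3LYP-D3(BJ)/def2-SVP in the gas phase goes up by 2.2 kcal/mol, from 16.9 kcal/mol to 19.1 kcal/mol.

Now the transition states. At each one the reacting atoms form a ring of five atoms. In the methoxycarbonyl member the carbonyl group is s-trans, with its oxygen on the side of its bond to C8 away from the double bond C8-N5. The group stands on C8. The bond to ask about next is C8-C9. Then comes N6-C2, at the other end of the chain. I need a measure of progress. Bond orders are Wiberg bond orders in the IAO basis, at B3LYP-D3(BJ)/def2-SVP. For these two bonds, the computed structures give this: the two members are about the same in the mean share of their change in bond order that the two forming bonds have made, the share of its change in bond order that C8-C9 has made and the share of its change in bond order that N6-C2 has made, all at the transition state.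

Where do the saddle points sit on the path? The transition state is early in both members.

How evenly do the two bonds change in each member? On that, the synchronicity at the transition state of the methoxycarbonyl member, 0.90, is larger than that at the transition state of the hydrogen member, 0.83.

Now the end of the step, the closed ring in each member. For the two products, the reaction energy in electronic energy between the separate, relaxed molecules of the two sides at ωB97M-V/def2-TZVP//B3LYP-D3(BJ)/def2-SVP in the gas phase for the methoxycarbonyl member, -49.0 kcal/mol, is higher than that for the hydrogen member, -57.9 kcal/mol.

One last look at the barriers, and the barrier in electronic energy above the separated molecules at B3LYP-D3(BJ)/def2-SVP in the gas phase for the hydrogen member, 13.4 kcal/mol, is lower than that for the methoxycarbonyl member, 15.3 kcal/mol.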